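Note to self, the step as drawn: `C=C/[CH:8]=[N+:2](/C)[O-:3].O=C/[CH:7]=[CH:4]/C(F)(F)F>>C=C[C@H:8]1[N:2](C)[O:3][C@@H:4](C(F)(F)F)[C@@H:7]1C=O`. The step drawn here, read from left to right, is a 1,3-dipolar cycloaddition of a nitrone to an alkene. Start with what sits at the reacting atoms. The nitrone is `C=C/[CH:8]=[N+:2](/C)[O-:3]`: C8 carries one hydrogen and a vinyl group, N2 carries a methyl group, and the formal charges are a plus on N2 and a minus on O3. The alkene is `O=C/[CH:7]=[CH:4]/C(F)(F)F`: C7 carries one hydrogen and a formyl group, while C4 carries one hydrogen and a trifluoromethyl group. Two bonds form. C8-C7 joins the vinyl-bearing carbon of the nitrone to the formyl-bearing carbon of the alkene, and O3-C4 joins the nitrone oxygen to the carbon with the trifluoromethyl group. C8-N2 drops to a single bond, and C7-C4 drops to a single bond as well. The product `C=C[C@@H:8]1[C@@H:7](C=O)[C@H:4](C(F)(F)F)[O:3][N:2]1C` has a ring of five atoms, running C8, N2, O3, C4, C7 and back to C8, and it carries no formal charges. C8, C7 and C4 are drawn there as stereocentres. The geometries are those optimised in the gas phase, and a solvent model enters by single-point energies on them; the barriers told here are electronic energies, all at B3LYP-D3(BJ)/def2-SVP; each barrier stands above the separated molecules. For this step a barrier of 4.0 kcal/mol in a conductor-like polarizable continuum model of acetonitrile stands beside one of 3.9 kcal/mol in the SMD (solvation model based on density) continuum model of acetonitrile; the shift with the change of model is -0.1 kcal/mol. In the class as counted, 513 steps, a median shift of -0.6 kcal/mol is found, and a span of -1.0 kcal/mol to -0.1 kcal/mol for eight of ten; this step belongs to those counted and lies at the upper edge of that span. For a further step that belongs to this class, its barrier in the conductor-like model of acetonitrile less 0.6 kcal/mol stands for the one in the SMD model of acetonitrile, in most cases within 0.5 kcal/mol, the farthest that the span runs from its median; the margin is on the shift alone, not on how true either model is; more than half of the median shift is margin here (0.5 kcal/mol of 0.6 kcal/mol): the direction carries to a further step, the size much less so. Carried out on this step, the rule gives 4.0 kcal/mol less 0.6 kcal/mol, that is 3.4 kcal/mol, while the SMD model of acetonitrile gives 3.9 kcal/mol, and that leaves 0.5 kcal/mol, inside the margin; the barrier in the conductor-like model of acetonitrile, left as it is, lies 0.1 kcal/mol from the value computed in the SMD model of acetonitrile: nearer than the rule's estimate.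

How often such an estimate holds was counted on some computed cases of the class; for further cases it may hold less often.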